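Note to self: start from the drawing. As drawn in `C[C:9](=[CH2:7])[C-:8](c1cccnc1)[N+:3](C)=[CH2:4]>>C[C:9]1=[C:8](c2cccnc2)[N:3](C)[CH2:4][CH2:7]1`, C8 carries a formal negative charge and a pyridyl ring, with one ring carbon between the point of attachment and the ring nitrogen, and its neighbour C9 carries a methyl group. As drawn, from left to right, this step is a 1,5-electrocyclisation of a C-vinyl azomethine ylide. N3, bonded to C8, carries the formal positive charge and a methyl group, and it is double-bonded to the methylene carbon C4. C9 is double-bonded to the other methylene carbon, C7. The two formal charges cancel, so the reactant is neutral overall. It is an open chain: C7, C9, C8, N3, C4, five atoms with a methylene group at each end. The new bond C4-C7 forms between those ends. N3-C4 drops to a single bond, C9-C7 drops to a single bond, and C8-C9 rises to a double bond. The product is a cyclic enamine, a five-membered ring of one nitrogen and four carbons. Neither N3 nor C8 bears a formal charge there. Barriers are heights above the reactant at its lowest located minimum; nothing was optimised in a solvent model: the gas-phase geometries are kept, and the energy in such a model is computed on them as they are; barriers are told in electronic energy, at B3LYP-D3(BJ)/def2-SVP. The barrier of this step is 11.3 kcal/mol in a conductor-like polarizable continuum model of acetonitrile, 10.8 kcal/mol in the SMD (solvation model based on density) continuum model of acetonitrile; the shift with the change of model is -0.5 kcal/mol. With 169 steps of this class counted, the same change of model shifts the barrier by -0.5 kcal/mol in the median, and by -0.6 kcal/mol to -0.3 kcal/mol in eight of ten; this step, itself counted, lies within that span. Should a further step of the class come up, the barrier in the conductor-like model of acetonitrile less 0.5 kcal/mol serves as the estimate of the one in the SMD model of acetonitrile; the margin on that is 0.2 kcal/mol, the span's greatest distance from the median; such a margin leaves each model's own error aside. For the step at hand, 11.3 kcal/mol less 0.5 kcal/mol gives 10.8 kcal/mol, the very value computed in the SMD model of acetonitrile, to the tenth; had nothing been taken off, 0.5 kcal/mol would lie between the two.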